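At the reactant end of the path every bond of the ring is still in place, and the molecule in hand is the beta-lactone `O=C1C[C@@](c2ccc([N+](=O)[O-])cc2)(C(F)(F)F)O1`. With labels on the reacting atoms, the reaction as drawn is `O=[N+]([O-])c1ccc([C@@:5]2(C(F)(F)F)[CH2:2][C:7](=O)[O:8]2)cc1>>O=[C:7]=[O:8].O=[N+]([O-])c1ccc([C:5](C(F)(F)F)=[CH2:2])cc1`. The step drawn here, read from left to right, is a loss of carbon dioxide from a beta-lactone ([2+2] cycloreversion to an alkene).

What does the reactant consist of? Its lactone ring is four-membered, and going round it one meets C5, C2, C7 and O8. C5 is bonded to C2 and to O8, and C7 is bonded to C2 and to O8. C7 also carries a carbonyl oxygen outside the ring, so C7, that oxygen and O8 make up the ester group of the lactone.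

What sits on the atoms of this ring? C5 is a quaternary carbon: beyond C2 and O8 it bears a trifluoromethyl group and a benzene ring, and that benzene ring has a nitro group para to C5. These four groups on C5 are all different, and C5 is a stereocentre as drawn. C2 is a methylene carbon, next to C5 on one side and to C7 on the other, and it carries two hydrogens and no other group. Both substituents therefore stand on one ring carbon, and O8 and C2 are its neighbours within the ring.

Which bonds change? Two bonds break: C2-C7 breaks, and C5-O8 breaks. These two ring bonds share no atom. The other two ring bonds stay and change their order: C2-C5 rises to a double bond, and O8-C7 rises to a double bond. No bond forms between atoms that were apart in the reactant.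

What comes out at the product end? The ring has opened into two molecules. One is carbon dioxide, `O=[C:7]=[O:8]`, in which C7 holds O8 and the former carbonyl oxygen. The other is the alkene `[CH2:2]=[C:5](c1ccc([N+](=O)[O-])cc1)C(F)(F)F`, in which C5 bears the trifluoromethyl group and the nitro-substituted benzene ring, and C2 is a methylene end. C5 is no stereocentre in this alkene.

Counted from the minimum at the reactant end of the path, the energies are electronic, at B3LYP-D3(BJ)/def2-SVP in the gas phase; how far a bond has come is measured by the share made of its change in Wiberg bond order from end to end of the path. 39.8 kcal/mol up to the saddle point, -15.2 kcal/mol from end to end of the path. The saddle point has C2-C7 at 1.75 Å (bond order 0.59) and C5-O8 at 2.20 Å (bond order 0.18). At the saddle point the two breaking bonds have come 59% of their way on the mean; its class, 142 steps computed alike, has a median of 59%, with eight of ten from 57% to 60%: this step lies at that median. Of these steps the half with a reaction energy of -14.7 kcal/mol or under has its saddle points at a median of 59%, the other half at 59%: within a point of each other: in this class the two halves do not part; this step is of the more downhill half. Beside two other classes computed alike, from the most downhill on, each with its median reaction energy and the median of how far the bonds have come at its saddle points: 410 steps of the kind a 1,3-dipolar cycloaddition of a nitrile sulfide to an alkene: -33.6 kcal/mol, 27%; this step's own class, 142 steps: -14.7 kcal/mol, 59%; 152 steps of the kind a [1,5]-sigmatropic shift of a silyl group around a cyclopentadiene ring: +1.4 kcal/mol, 51%. Of every 100 steps of this step's class 0 have the bond in C2-C7's place further along at the saddle point, 98 the one in C5-O8's place, and in 2 the two are level or no call can be made; in this step C5-O8 is the further along. Eight of ten or more of the steps of this step's class keep within 2 points of its median; allow for as much on a next step of the class. B3LYP-D3(BJ)/def2-SVP puts this step's barrier too low: on the same geometries ωB97M-V/def2-TZVP gives 47.5 kcal/mol. At ωB97M-V/def2-TZVP the median reaction energy for the 1,3-dipolar cycloaddition of a nitrile sulfide to an alkene would be about -44 kcal/mol in place of -33.6 kcal/mol.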